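Take the groups on the reacting atoms in `c1ccc([C:5]#[N+:6][CH2-:1])cc1.C[N:8]=[CH2:2]>>C[N:8]1[CH2:1][N:6]=[C:5](c2ccccc2)[CH2:2]1`: a phenyl ring sits on C5, a methyl group sits on N8, and C1 and C2 each carry two hydrogens. As drawn, from left to right, this step is a 1,3-dipolar cycloaddition of a nitrile ylide to an imine.

The left-hand partner `[CH2-:1][N+:6]#[C:5]c1ccccc1` is a chain of three heavy atoms, C5, N6 and C1, with the phenyl ring at the C5 end. It is drawn with a triple bond from C5 to N6, a formal positive charge on N6 and a formal negative charge on C1. Its partner `[CH2:2]=[N:8]C` is the imine, drawn with a double bond from C2 to N8. On the product side stands the single molecule `CN1CN=C(c2ccccc2)C1`, with a five-membered ring of two nitrogens and three carbons.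

C5-C2 forms as a new bond, joining the ylide carbon that bears the phenyl ring to the methylene end of the imine. C1-N8 forms as the other new bond, joining the methylene end of the ylide to the imine nitrogen. C2-N8 drops to a single bond. N8 ends up bonded to three carbons: the methyl carbon, C1 and C2. The triple bond from C5 to N6 appears in the product as a double bond, and the formal charges on N6 and C1 are gone.

The energies are electronic, in the gas phase; a reaction energy is the difference between the separate, relaxed molecules of the two sides; one set of geometries, optimised at B3LYP-D3(BJ)/def2-SVP, serves both levels. This step's reaction energy reads -67.2 kcal/mol at M06-2X/def2-TZVP and -69.7 kcal/mol at ωB97M-V/def2-TZVP: a shift of -2.5 kcal/mol. Over 45 counted steps of this class, the median shift is -2.6 kcal/mol, with eight of ten between -3.1 kcal/mol and -2.2 kcal/mol; this step is among those counted and lies inside that span. For a further step of this class, the estimate of the reaction energy at ωB97M-V/def2-TZVP is the value at M06-2X/def2-TZVP less 2.6 kcal/mol, allowing 0.5 kcal/mol, as far as that span reaches from the median; what the margin covers is the shift's spread among the counted steps, not the error of either level. Applied to this step, the rule turns -67.2 kcal/mol into -69.8 kcal/mol (less 2.6 kcal/mol), where ωB97M-V/def2-TZVP gives -69.7 kcal/mol; the two values lie 0.1 kcal/mol apart, inside the margin.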